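The bonds to be made and broken are read off the reaction as drawn, `CCC(=O)c1ccc[c:8]([O:9]/[C:4](C(F)(F)F)=[N:1]/C)c1>>CCC(=O)c1ccc[c:8]([N:1](C)[C:4](C(F)(F)F)=[O:9])c1`: C8-N1 forms and C8-O9 breaks. The aryl carbon C8 trades the oxygen O9 for the nitrogen N1, which carries a methyl group. Within the chain, O9-C4 rises to a double bond and C4-N1 drops to a single bond. The carbon C4 keeps its trifluoromethyl group and ends as the carbonyl carbon of the product, while the propanoyl group on the ring stays as drawn. As drawn, from left to right, this step is a Chapman rearrangement.

How high is the saddle point of this shift of C8 from O9 to N1? Which number stands for that height once the kind of energy changes, and from which point does the count start? These questions need a convention: what follows is electronic energy at ωB97M-V/def2-TZVP on geometries from B3LYP-D3(BJ)/def2-SVP in the gas phase, with each barrier counted from the reactant at its lowest located minimum, wherever nothing else is named. In these terms the step has a barrier of 44.4 kcal/mol at ωB97M-V/def2-TZVP//B3LYP-D3(BJ)/def2-SVP in the gas phase, in electronic energy, above the reactant at its lowest located minimum.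

Now the kinds of energy, starting from this bare electronic value. With zero-point vibrations included, the step has a barrier of 42.8 kcal/mol at ωB97M-V/def2-TZVP//B3LYP-D3(BJ)/def2-SVP in the gas phase, in electronic energy with zero-point energy, above the reactant at its lowest located minimum. For the enthalpy, the calculation has a barrier of 42.7 kcal/mol at ωB97M-V/def2-TZVP//B3LYP-D3(BJ)/def2-SVP in the gas phase, in enthalpy, above the reactant at its lowest located minimum. The harmonic free energy comes out as a barrier of 43.5 kcal/mol at ωB97M-V/def2-TZVP//B3LYP-D3(BJ)/def2-SVP in the gas phase, in free energy (harmonic, 1 atm), above the reactant at its lowest located minimum. Going from electronic energy to free energy (harmonic, 1 atm) at B3LYP-D3(BJ)/def2-SVP in the gas phase moves the barrier, counted from the reactant at its lowest located minimum, by 0.9 kcal/mol: the two values count as about the same.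

The treatment of low modes after Grimme places each vibration's entropy between that of a harmonic oscillator and that of a free rotor, nearer the rotor the softer the vibration, while zero-point energy and enthalpy stay harmonic. This treatment yields a barrier of 43.1 kcal/mol at ωB97M-V/def2-TZVP//B3LYP-D3(BJ)/def2-SVP in the gas phase, in free energy (low modes after Grimme, 1 atm), above the reactant at its lowest located minimum.

The standard state comes next. The harmonic treatment then yields a barrier of 43.5 kcal/mol at ωB97M-V/def2-TZVP//B3LYP-D3(BJ)/def2-SVP in the gas phase, in free energy (harmonic, 1 M), above the reactant at its lowest located minimum. With the low modes after Grimme, the step has a barrier of 43.1 kcal/mol at ωB97M-V/def2-TZVP//B3LYP-D3(BJ)/def2-SVP in the gas phase, in free energy (low modes after Grimme, 1 M), above the reactant at its lowest located minimum.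

Where does the count begin? The path has a minimum at its reactant end, and that minimum is a starting point of its own. From it the calculation finds a barrier of 44.3 kcal/mol at ωB97M-V/def2-TZVP//B3LYP-D3(BJ)/def2-SVP in the gas phase, in electronic energy, above the minimum at the reactant end of the path.

And where does the step lead? The step has a reaction energy of -18.9 kcal/mol at ωB97M-V/def2-TZVP//B3LYP-D3(BJ)/def2-SVP in the gas phase, in electronic energy, between the minima at the two ends of the path. The path has a reaction energy of -20.4 kcal/mol at B3LYP-D3(BJ)/def2-SVP in the gas phase, in electronic energy, between the minima at the two ends of the path.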